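A: In `C[C:1](=[C:6](N)N)[C@H:3](C)[OH:8]>>C/[C:1]([C:6](N)(N)[OH:8])=[CH:3]\C`, which bonds have to be made and broken, and what does the barrier of this step come to in two calculations on one set of geometries?

B: C6-O8 has to be made and C3-O8 has to be broken. A carbon-oxygen bond forms, a carbon-oxygen bond breaks, a carbon-carbon single bond becomes a double bond and a carbon-carbon double bond becomes a single bond: this step and the other members of its class, steps that start from one molecule, taken from two public data sets and computed anew, share this pattern of bonds. Membership goes by the changing bonds and by which of them share an atom, not by what else the molecule bears; the largest member has 10 non-hydrogen atoms. Now the reactant as drawn. It is one open-chain alcohol with a carbon-carbon double bond between C1 and C6. C1 bears a methyl group and is joined by a single bond to C3. C6 bears two amino groups. C3 is a stereocentre and bears a hydrogen, a methyl group and the hydroxyl oxygen O8. The new partner of O8, C6, lies two bonds along the chain from C3, across C1. At the saddle point the reacting atoms C1, C3, O8 and C6 form a ring of four atoms. C6-C1 drops to a single bond and C3-C1 rises to a double bond. In the product C6 bears the two amino groups and the hydroxyl group, with C1 as its fourth neighbour, while C3 has lost its oxygen and bears a methyl group and a hydrogen beside its new double bond to C1.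

The geometries come from B3LYP-D3(BJ)/def2-SVP; the barriers, electronic energies in the gas phase, count from the minimum at the reactant end of the path. -0.9 kcal/mol: by so much this step's barrier moves from B3LYP/def2-SVP, 52.9 kcal/mol, to B3LYP-D3(BJ)/def2-SVP, 52.0 kcal/mol. The 302 steps of its class computed alike show -0.4 kcal/mol in the median for that change, eight of ten between -1.1 kcal/mol and +0.2 kcal/mol: this step lies inside that span. A small median move, -0.4 kcal/mol: the allowance is what to mind; take the barrier at B3LYP/def2-SVP of a next step computed alike and add the median of its class; the barrier at B3LYP-D3(BJ)/def2-SVP should lie within 0.7 kcal/mol of that: in the class itself that held for eight of ten or more of the steps. With nothing added this step's barriers at B3LYP/def2-SVP and at B3LYP-D3(BJ)/def2-SVP lie 0.9 kcal/mol apart; once the median is added the distance is 0.5 kcal/mol (the sum: 52.5 kcal/mol): within the allowance. The 302 steps counted include this step.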